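A: One group differs between the two molecules. The trimethylsilyl member `C[Si](C)(C)[C@@H:5]1[C:2](=O)[CH:9]=[C:3]1C(F)(F)F` has a trimethylsilyl group on C5, and the 4-pyridyl member `O=C1C=C(C(F)(F)F)[C@@H]1c1ccncc1` has a 4-pyridyl group on that same carbon.

B: What do they share?

A: Both structures are four-membered rings with a ring carbonyl. In both, the trifluoromethyl group stands on C3 and C5 is joined to C2 and C3.

B: And what happens to the ring?

A: It opens: `C[Si](C)(C)[C@@H:5]1[C:2](=O)[CH:9]=[C:3]1C(F)(F)F>>C[Si](C)(C)/[CH:5]=[C:3](\C(F)(F)F)[CH:9]=[C:2]=O`. C2-C5 breaks. C3-C5 rises to a double bond, C2-C9 rises to a double bond, and C9-C3 drops to a single bond. The varied group therefore stands directly on an atom that loses a bond.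

B: Then three questions are open. Does the group on C5 alter the barrier? Does it alter how far C2-C5 has come at the transition state? Does it alter where the step ends?

A: Take the barrier. A word on the energies: the level is ωB97M-V/def2-TZVP//B3LYP-D3(BJ)/def2-SVP in the gas phase and the energies are given in electronic energy, unless something else is named; a barrier is counted from the reactant at its lowest located minimum. In the calculation, from the trimethylsilyl member to the 4-pyridyl member the barrier in electronic energy above the reactant at its lowest located minimum at ωB97M-V/def2-TZVP//B3LYP-D3(BJ)/def2-SVP in the gas phase goes down by 4.4 kcal/mol, from 28.9 kcal/mol to 24.5 kcal/mol.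

B: Now the transition states. C2-C5 is the one bond that breaks, and C5 carries the group. How far has that bond come in each member?

A: We need a measure for this: by bond order is meant the Wiberg bond order in the IAO basis, at B3LYP-D3(BJ)/def2-SVP. On that measure, the share of its change in bond order that C2-C5 has made at the transition state of the trimethylsilyl member, 56%, and that at the transition state of the 4-pyridyl member, 56%, are about the same.

B: Where does each transition state stand on the path between the ring and the open chain?

A: For the pair, the transition state is central in both members.

B: And the far end of the step, the open chain with its ketene carbon at C2?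

A: Each member ends there, and the reaction energy in electronic energy between the separate, relaxed molecules of the two sides at ωB97M-V/def2-TZVP//B3LYP-D3(BJ)/def2-SVP in the gas phase for the trimethylsilyl member, -1.1 kcal/mol, and that for the 4-pyridyl member, -1.8 kcal/mol, are about the same.

B: What do the barriers look like at the level that gave the geometries?

A: The barrier in electronic energy above the reactant at its lowest located minimum at B3LYP-D3(BJ)/def2-SVP in the gas phase for the trimethylsilyl member, 25.5 kcal/mol, is higher than that for the 4-pyridyl member, 19.7 kcal/mol.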